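A: Here is the step as drawn: `C[C:3]#[N+:7][CH-:6]/[C:10](C)=[C:1](/c1ncco1)[CH3:8]>>C/[CH:3]=[N:7]/[CH:6]=[C:10](/C)[C:1](c1ncco1)=[CH2:8]`. Read the groups first. C3 carries a methyl group and is triple-bonded to N7, which is bonded to C6. C6 has one hydrogen and is joined to C10, which bears a methyl group as well. C10 is double-bonded to C1. C1 holds a five-membered ring with one nitrogen and one oxygen, attached through the ring carbon between those two. C1 also holds the methyl carbon C8.

B: Which bonds must change?

A: H8 leaves C8 and lands on C3: H8-C8 breaks and H8-C3 forms. In the drawing, C8-C1 rises to a double bond, C1-C10 drops to a single bond and C10-C6 rises to a double bond. On the product side, C3 holds the former H8 and is double-bonded to N7, and C8 is a methylene end.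

B: Count the chain that H8 spans.

A: C8, C1, C10, C6, N7, C3: six atoms in a row, with H8 passing from one end to the other. The step drawn here, read from left to right, is a [1,6] shift of hydrogen from a methyl group, cis to the dipole on the far carbon of the vinyl group, to the nitrile carbon of a C-vinyl nitrile ylide, giving a 2-azatriene.

B: Where was the geometry found? How high is the barrier for that passage, and what is the reaction energy?

A: The saddle point and the minima on both sides were optimised at B3LYP-D3(BJ)/def2-SVP, and every other level is a single point on those geometries. The level is B3LYP-D3(BJ)/def2-SVP in the gas phase, the energies are given in electronic energy and a barrier is counted from the minimum at the reactant end of the path, unless something else is named. The calculation finds a 9.9 kcal/mol barrier above the minimum at the reactant end of the path, in electronic energy at B3LYP-D3(BJ)/def2-SVP in the gas phase. Beside it stands a reaction energy that comes to -16.3 kcal/mol between the minima at the two ends of the path, in electronic energy at B3LYP-D3(BJ)/def2-SVP in the gas phase.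

B: How far does the number differ from level to level? What comes out at B3LYP-D3(BJ)/6-31G(d)?

A: On the same geometries it comes to a 9.9 kcal/mol barrier above the minimum at the reactant end of the path, in electronic energy at B3LYP-D3(BJ)/6-31G(d)//B3LYP-D3(BJ)/def2-SVP in the gas phase. For the whole step it has a reaction energy that comes to -18.2 kcal/mol between the minima at the two ends of the path, in electronic energy at B3LYP-D3(BJ)/6-31G(d)//B3LYP-D3(BJ)/def2-SVP in the gas phase. In electronic energy in the gas phase, the change from B3LYP-D3(BJ)/def2-SVP to B3LYP-D3(BJ)/6-31G(d)//B3LYP-D3(BJ)/def2-SVP moves the barrier, counted from the minimum at the reactant end of the path, by 0.0 kcal/mol: the two values count as about the same.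

B: What does B3LYP/def2-SVP give?

A: On those geometries it yields a 10.9 kcal/mol barrier above the minimum at the reactant end of the path, in electronic energy at B3LYP/def2-SVP//B3LYP-D3(BJ)/def2-SVP in the gas phase. The step as a whole comes out with a reaction energy that comes to -15.8 kcal/mol between the minima at the two ends of the path, in electronic energy at B3LYP/def2-SVP//B3LYP-D3(BJ)/def2-SVP in the gas phase.

B: And B3LYP/6-31G(d)?

A: This one has a 10.9 kcal/mol barrier above the minimum at the reactant end of the path, in electronic energy at B3LYP/6-31G(d)//B3LYP-D3(BJ)/def2-SVP in the gas phase. Across the step it gives a reaction energy that comes to -17.8 kcal/mol between the minima at the two ends of the path, in electronic energy at B3LYP/6-31G(d)//B3LYP-D3(BJ)/def2-SVP in the gas phase.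

B: What are the two values at ωB97M-V/def2-TZVP, on those geometries again?

A: The barrier entry is a 12.2 kcal/mol barrier above the minimum at the reactant end of the path, in electronic energy at ωB97M-V/def2-TZVP//B3LYP-D3(BJ)/def2-SVP in the gas phase. With it goes a reaction energy that comes to -24.3 kcal/mol between the minima at the two ends of the path, in electronic energy at ωB97M-V/def2-TZVP//B3LYP-D3(BJ)/def2-SVP in the gas phase. In electronic energy in the gas phase, the change from B3LYP-D3(BJ)/def2-SVP to ωB97M-V/def2-TZVP//B3LYP-D3(BJ)/def2-SVP raises the barrier, counted from the minimum at the reactant end of the path, by 2.3 kcal/mol.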